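Which bonds have to be made and which broken in `Cl[C:4]#[N+:2][N-:3]c1ccccc1.CS[C:7]#[C:8]C>>CS[c:7]1[n:3](-c2ccccc2)[n:2][c:4](Cl)[c:8]1C`? As drawn, from left to right, this step is a 1,3-dipolar cycloaddition of a nitrile imine to an alkyne. Two bonds have to be made: C4-C8 and N3-C7. None has to be broken outright: every atom of the two starting molecules turns up in the one product.

One partner, `Cl[C:4]#[N+:2][N-:3]c1ccccc1`, is the nitrile imine, a three-atom unit running C4, N2, N3. C4 carries a chlorine atom and is joined to N2 by a triple bond. N2 bears the formal positive charge. N3 bears the formal negative charge and a phenyl group. The other partner, `C[C:8]#[C:7]SC`, is the alkyne, with C7 and C8 joined by a triple bond. C7 carries a methylthio group, attached through sulfur, and C8 carries a methyl group. Neither alkyne carbon bears a hydrogen.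

The product, `CS[c:7]1[c:8](C)[c:4](Cl)[n:2][n:3]1-c1ccccc1`, is a pyrazole, a five-membered ring that runs N3, N2, C4, C8, C7 and back to N3, and it carries no formal charges. Three of the ring atoms come from the nitrile imine and two from the alkyne. C4-C8 joins the chlorine-bearing carbon to the methyl-bearing carbon. N3-C7 joins the phenyl-bearing nitrogen to the sulfur-bearing carbon. In a drawing of the ring with localised bonds, C4-N2 and C8-C7 are double bonds, each of them drawn triple in its reactant. The nitrogen-nitrogen link of the ring, N2-N3, comes ready-made from the nitrile imine.

Reaction energies are differences between the separate, relaxed molecules of the two sides; the energies are electronic, in the gas phase; the geometries come from B3LYP-D3(BJ)/def2-SVP and stay the same at both levels. The reaction energy of this step is -100.1 kcal/mol at B3LYP/def2-SVP, -111.3 kcal/mol at B3LYP-D3(BJ)/def2-SVP; the shift is -11.2 kcal/mol. Within the class, over 384 counted steps, shifts run from -9.7 kcal/mol to -5.3 kcal/mol in eight cases of ten, with a median of -7.7 kcal/mol; this step, one of those counted, lies under that span. For a further step of this class, the reaction energy at B3LYP-D3(BJ)/def2-SVP is estimated as the one at B3LYP/def2-SVP less 7.7 kcal/mol, with a margin of 2.4 kcal/mol, as far as that span reaches from the median; that margin is on the change of level alone. For this step the rule yields -100.1 kcal/mol less 7.7 kcal/mol, that is -107.8 kcal/mol; at B3LYP-D3(BJ)/def2-SVP the calculation gives -111.3 kcal/mol, 3.5 kcal/mol away, outside the margin.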